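Which bonds have to be made, and which broken? The drawn step has to answer that: `FC(F)(F)c1ccc([N:9]=[N+:3]=[N-:8])cc1.CO[C:7](C)=[CH2:2]>>CO[C@:7]1(C)[N:8]=[N:3][N:9](c2ccc(C(F)(F)F)cc2)[CH2:2]1`. Two bonds form, N9-C2 and N8-C7. N9 carries the aryl ring with the trifluoromethyl group, and C2 is the methylene end of the alkene; C7 carries the methoxy group and the methyl group. Nothing breaks outright, yet C2-C7 drops to a single bond and N9-N3 drops to a single bond. The new bonds close a ring through C7, N8, N3, N9 and C2.

The step drawn here, read from left to right, is a 1,3-dipolar cycloaddition of an azide to an alkene.

What has to be known next? Where the structures were found, to begin with. The saddle point and the minima on both sides were optimised at B3LYP-D3(BJ)/def2-SVP, and every other level is a single point on those geometries. How high is the saddle point above the two molecules, and how far does that number differ from level to level? Those are questions for the calculation, and its energies need a convention. The setting, unless another is named: electronic energy, B3LYP-D3(BJ)/def2-SVP, the gas phase, with a barrier measured from the separated molecules.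

A sceptic asks for the shifts ahead of the barriers, one level at a time. For the first of the other levels, in electronic energy in the gas phase, the change from B3LYP-D3(BJ)/def2-SVP to B3LYP/6-31G(d)//B3LYP-D3(BJ)/def2-SVP raises the barrier, counted from the separated molecules, by 5.1 kcal/mol. What of the next level? In electronic energy in the gas phase, the change from B3LYP-D3(BJ)/def2-SVP to M06-2X/6-311+G(d,p)//B3LYP-D3(BJ)/def2-SVP raises the barrier, counted from the separated molecules, by 5.8 kcal/mol. And the third? In electronic energy in the gas phase, the change from B3LYP-D3(BJ)/def2-SVP to PBE0-D3(BJ)/def2-TZVP//B3LYP-D3(BJ)/def2-SVP raises the barrier, counted from the separated molecules, by 3.6 kcal/mol.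

A shift alone leaves open where each barrier stands. Which numbers are they, then? Beginning with the geometry's own level, on the geometries optimised at B3LYP-D3(BJ)/def2-SVP, the saddle point's and those of the minima on both sides, the barrier in electronic energy above the separated molecules in the gas phase comes to 19.4 kcal/mol at B3LYP-D3(BJ)/def2-SVP, 24.5 kcal/mol at B3LYP/6-31G(d), 25.2 kcal/mol at M06-2X/6-311+G(d,p) and 23.0 kcal/mol at PBE0-D3(BJ)/def2-TZVP.

One matter remains open: how do the two sides compare once the ring has closed in `CO[C@@]1(C)CN(c2ccc(C(F)(F)F)cc2)N=N1`? For the closed ring the calculation arrives at a -25.7 kcal/mol reaction energy at B3LYP-D3(BJ)/def2-SVP in the gas phase, in electronic energy, between the separate, relaxed molecules of the two sides. Next comes a -20.7 kcal/mol reaction energy at B3LYP/6-31G(d)//B3LYP-D3(BJ)/def2-SVP in the gas phase, in electronic energy, between the separate, relaxed molecules of the two sides. After it stands a -29.3 kcal/mol reaction energy at M06-2X/6-311+G(d,p)//B3LYP-D3(BJ)/def2-SVP in the gas phase, in electronic energy, between the separate, relaxed molecules of the two sides. The remaining level brings a -28.0 kcal/mol reaction energy at PBE0-D3(BJ)/def2-TZVP//B3LYP-D3(BJ)/def2-SVP in the gas phase, in electronic energy, between the separate, relaxed molecules of the two sides.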